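We start at the reactant end of the path, with the whole step written out on the board: `C/[N+:1]([CH2-:3])=[CH:8]/[C:9](C)=O.c1ccc([C:2]#[CH:6])nc1>>C[N:1]1[CH2:3][C:2](c2ccccn2)=[CH:6][C@@H:8]1[C:9](C)=O`. Let us take the two partners one at a time. One partner is `C/[N+:1]([CH2-:3])=[CH:8]/[C:9](C)=O`. Its chain of three atoms runs C3, N1, C8. C3 is a methylene end and carries the negative formal charge. N1 carries a methyl group and the positive formal charge, and a double bond joins it to C8. C8 holds one hydrogen and is bonded to C9, the carbon of a carbonyl group that also bears a methyl group. The other partner is `c1ccc([C:2]#[CH:6])nc1`. Here C2 and C6 share a triple bond; C2 is attached to a pyridine ring at the carbon next to the ring nitrogen, and C6 holds the terminal hydrogen.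

As drawn, from left to right, this step is a 1,3-dipolar cycloaddition of an azomethine ylide to an alkyne.

Reading across the arrow, two bonds form: C8-C6 and C3-C2. C6-C2 is a triple bond on the left and a double bond on the right, and N1-C8 goes from a double bond to a single bond. The right-hand side, `C[C:9](=O)[C@H:8]1[CH:6]=[C:2](c2ccccn2)[CH2:3][N:1]1C`, is a five-membered ring with one nitrogen in it. C2 keeps the pyridine ring, C6 keeps its hydrogen, and C8 keeps the carbonyl group.

We fix our terms. Energies are given in electronic energy at B3LYP-D3(BJ)/def2-SVP in the gas phase, unless something else is named, and a barrier is counted from the complex of the two partners. By bond order is meant the Wiberg bond order in the IAO basis, by charge the IAO charge.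

We turn our eyes to C8 and C6, and to C3 and C2. At 2% of the stretch of the path in which the bonds change the electronic energy at B3LYP-D3(BJ)/def2-SVP in the gas phase is 5.2 kcal/mol above the complex of the two partners, with C8-C6 at 2.72 Å (bond order 0.07), C3-C2 at 2.73 Å (0.06).

Where does the transition state lie? The transition state comes at 31% of the stretch of the path in which the bonds change. Back to C8-C6 and C3-C2 there: at 31% of the stretch of the path in which the bonds change the electronic energy at B3LYP-D3(BJ)/def2-SVP in the gas phase is 8.8 kcal/mol above the complex of the two partners, with C8-C6 at 2.41 Å (bond order 0.24), C3-C2 at 2.34 Å (0.25).

How high is the barrier? The path has a barrier in electronic energy above the complex of the two partners at B3LYP-D3(BJ)/def2-SVP in the gas phase that comes to 8.8 kcal/mol. Beside it stands a barrier in electronic energy above the complex of the two partners at ωB97M-V/def2-TZVP//B3LYP-D3(BJ)/def2-SVP in the gas phase that comes to 9.6 kcal/mol.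

And how far have the two forming bonds come at the saddle point? The two forming bonds have made 23% of their change in bond order at the transition state, on average: by that measure (under 40% early, over 60% late) it is early; where it lies on the way, in per cent of the stretch, is another measure. Along the path the bonds change in one stage.

The point at 31% of the stretch of the path in which the bonds change is not the path's end: its energy stands 69.2 kcal/mol above the minimum at the product end of the path. The step carries a reaction energy of -60.4 kcal/mol in electronic energy between the minima at the two ends of the path at B3LYP-D3(BJ)/def2-SVP in the gas phase.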